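`COC(=O)[N-:7]/[N+:9](C)=[N:3]/C.C[C:6]#[C:4]Br`

N7 of the azimine `COC(=O)[N-:7]/[N+:9](C)=[N:3]/C` carries the methoxycarbonyl group and a formal negative charge, N9 next to it carries a methyl group and a formal positive charge, and N3 at the other end of the chain carries a methyl group and is double-bonded to N9. The alkyne `C[C:6]#[C:4]Br` has a methyl group on C6 and a bromine atom on C4. The product `COC(=O)[N:7]1[N:9](C)[N:3](C)[C:6](C)=[C:4]1Br` is a five-membered ring of three nitrogen atoms and two carbon atoms. The step drawn here, read from left to right, is a 1,3-dipolar cycloaddition of an azimine to an alkyne. Two bonds are new on the product side: N3-C6 forms, and N7-C4 forms. The new bonds place the bromine-bearing C4 beside N7, which holds the methoxycarbonyl group, and the methyl-bearing C6 beside N3. No bond between two atoms is gone. N3-N9 drops to a single bond, and the triple bond of the alkyne ends as the only double bond of the ring, between C6 and C4. Both formal charges of the azimine are absent from the product, where N7, N9 and N3 each bear three single bonds.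

The comparison is of electronic energies in the gas phase; a reaction energy is the difference between the separate, relaxed molecules of the two sides; the geometries come from B3LYP-D3(BJ)/def2-SVP and stay the same at both levels. The reaction energy of this step is -55.1 kcal/mol at B3LYP/def2-SVP, -64.7 kcal/mol at B3LYP-D3(BJ)/def2-SVP: the reaction energy shifts by -9.6 kcal/mol. Among the 413 steps counted for this class, the median shift is -8.1 kcal/mol, with eight of ten between -9.8 kcal/mol and -6.8 kcal/mol; this step is among those counted and lies inside that span. On a further step of the class, take 8.1 kcal/mol off the value at B3LYP/def2-SVP, and the result estimates its reaction energy at B3LYP-D3(BJ)/def2-SVP, give or take 1.7 kcal/mol (how far the span above reaches from its median); that margin is on the change of level alone. On this step: -55.1 kcal/mol less 8.1 kcal/mol gives -63.2 kcal/mol; at B3LYP-D3(BJ)/def2-SVP the calculation gives -64.7 kcal/mol, 1.5 kcal/mol away, inside the margin.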